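Notes to self on this step, forecast against calculation. What the forecaster could see: the two drawn reactants, the drawn product, and the list of bonds that change. What it could not see: any energy, length, bond order or charge.

The reaction as drawn is `O=[C:5]=[O:8].[H]/[N:9]=[C:3]1/[C:6](=C)[CH2:2]1>>C=[c:6]1[o:8][c:5](=O)[nH:9][c:3]1=[CH2:2]`. To fix the names, partner A is `O=[C:5]=[O:8]`, which bears C5 and O8, and partner B is `[H]/[N:9]=[C:3]1\[CH2:2][C:6]1=C`, which bears C2, C3, C6 and N9. Reading the structures: partner B is a three-membered ring made of C2, C3 and C6, with an imine nitrogen N9 on C3 and an exocyclic methylene group on C6. In the product N9-C5 is a new bond and C6-O8 is a new bond, while C6-C2 is lost, so the small ring opens and a five-membered ring takes its place. C2 ends up as a methylene end on C3.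

Now the forecast. The forecaster reasoned that the lone pair on N9 would attack C5. It expected O8 to close onto C6 in the same event, and it expected the electrons of the breaking ring bond to move toward C3. For the height of the barrier, the forecaster argued that partner A should be a poor partner, with a carbon that it thought only weakly open to attack and oxygens that it thought weak at attacking. The forecaster reasoned that cutting a carbon-carbon bond of the ring would cost energy before any stabilisation of the product could be felt. On the other side, the forecaster thought that N9 would attack reasonably well, and it mistakenly thought that the methylene group on C6 would steady positive character there, though C6 is a vinylic carbon, which holds positive charge poorly. From this balance it guessed its barrier. For the geometry, the forecaster pictured the breaking ring bond as stretched beyond a normal single bond but still holding, and it pictured the forming carbon-oxygen contact as still long. Overall it expected a transition state of central character.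

On to the calculation, geometry to begin with. The reacting atoms form a ring of six atoms at the saddle point, which has a single imaginary frequency of 523i cm-1. The ring bond starts with a C6-C2 distance of 1.51 Å at the reactant end of the path, and the optimised saddle point has a C6-C2 distance of 2.00 Å at the transition state. The forecast of 1.90 Å for C6-C2 is 0.10 Å shorter than the calculated value and counts as a hit. The closing contact comes out as a C6-O8 distance of 2.42 Å, against a C6-O8 distance of 1.38 Å at the product end of the path. For this length, the blind forecast of 2.05 Å for C6-O8 at the transition state is 0.37 Å shorter than the calculated value. The third bond shows an N9-C5 distance of 1.64 Å.

How far has each bond come? A convention is needed here: the bond orders are of Wiberg's kind, in the IAO basis and the charges are IAO charges. By that count, N9-C5 stands at 57% of its change in bond order at the transition state, and C6-C2 stands at 49% of its change in bond order. Then C6-O8 stands at 10% of its change in bond order. As an average, the three forming and breaking bonds have made 39% of their change in bond order on average. On where the saddle point sits along the path, the blind forecast that the transition state would be central does not hold: the transition state is early.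

Charge moves between the partners as well: partner A has taken up 0.46 e of charge at the transition state.

Energies come at the end. The convention: energies are given in electronic energy at B3LYP-D3(BJ)/def2-SVP in the gas phase, unless something else is named, and a barrier is counted from the separated molecules. Bending the carbon dioxide takes 31.2 kcal/mol of electronic energy to distort partner A into its transition-state shape at B3LYP-D3(BJ)/def2-SVP in the gas phase. Opening up the ring compound takes 37.9 kcal/mol of electronic energy to distort partner B into its transition-state shape at B3LYP-D3(BJ)/def2-SVP in the gas phase. Set against these costs is an electronic interaction energy of -36.4 kcal/mol between the two distorted partners at the transition state at B3LYP-D3(BJ)/def2-SVP in the gas phase. The climb itself comes out as a 32.6 kcal/mol barrier in electronic energy above the separated molecules at B3LYP-D3(BJ)/def2-SVP in the gas phase. The blind forecast of 29.0 kcal/mol for the barrier in electronic energy above the separated molecules at B3LYP-D3(BJ)/def2-SVP in the gas phase lies 3.6 kcal/mol under the calculated value.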